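In `C/[N:9]=[CH:5]/[O:6][c:8]1ccc(-c2ccccc2)cn1>>C[N:9]([CH:5]=[O:6])[c:8]1ccc(-c2ccccc2)cn1` the bond C8-N9 forms. In the same step C8-O6 breaks. As drawn, from left to right, this step is a Chapman rearrangement. Reactant and product are isomers, and neither carries a formal charge. In the reactant the reacting atoms form an open chain: C8 is bonded to O6, O6 to C5, and C5 to N9 by a double bond. C8 belongs to a six-membered pyridine ring and is directly bonded to the ring nitrogen. Its other ring neighbour is a carbon bearing hydrogen. The ring holds one further substituent, a phenyl group, on the ring carbon para to C8. O6 has two neighbours, C8 and C5. C5 bears one hydrogen atom, which stays on C5 in the product. N9 bears a methyl group, which also stays in place, and in the reactant N9 has two neighbours, C5 and the methyl carbon. The pyridine ring and the phenyl group are drawn unchanged on both sides of the arrow. C8-O6 is lost and C8-N9 is the new bond, so the pyridine ring passes from oxygen to nitrogen. In the same step, O6-C5 rises to a double bond and C5-N9 drops to a single bond. In the product N9 has three neighbours: C8, the methyl carbon and C5. C5, with its hydrogen and O6, is now a formyl group on N9, with O6 as its carbonyl oxygen. Counted from the reactant at its lowest located minimum: electronic energies, gas phase, geometries from B3LYP-D3(BJ)/def2-SVP throughout. Between B3LYP-D3(BJ)/def2-SVP and ωB97M-V/def2-TZVP this step's barrier moves by -0.2 kcal/mol: from 39.9 kcal/mol to 39.7 kcal/mol. Its class, 117 steps computed alike, has a median of +0.3 kcal/mol for that change, with eight of ten from -0.8 kcal/mol to +1.3 kcal/mol: this step lies inside that span. A small median move, +0.3 kcal/mol: what counts on a next step of this class computed alike is the allowance, 1.1 kcal/mol around the barrier at B3LYP-D3(BJ)/def2-SVP with the median added: it held in eight of ten or more of these steps. On this step itself 39.9 kcal/mol with the median added gives 40.2 kcal/mol, 0.5 kcal/mol from the 39.7 kcal/mol at ωB97M-V/def2-TZVP: within that allowance; without the median added the miss is 0.2 kcal/mol; this step is one of the 117 steps counted.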